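`C/[CH:6]=[C:7](\[OH:9])[CH:8]=O`

Start with the drawing, a four-carbon chain: C6 carries a methyl group and a hydrogen, its neighbour C7 carries the hydroxyl oxygen O9, and C8, the aldehyde carbon with its own hydrogen and oxygen, hangs on C7: `C/[CH:6]=[C:7](\[OH:9])[CH:8]=O>>[H]/[O+:9]=[C-:7]/[CH:6](C)[CH:8]=O`. The steps of one class all share one pattern of changing bonds between the same elements; in this step a carbon-carbon bond forms, a carbon-carbon bond breaks, a carbon-oxygen single bond becomes a double bond and a carbon-carbon double bond becomes a single bond; the members are steps that start from one molecule, taken from a public data set and computed anew. Membership goes by the changing bonds and by which of them share an atom, not by what else the molecule bears; the largest member has 10 non-hydrogen atoms. The reactant is an enol and an aldehyde in one molecule, with the aldehyde group attached directly to the enol carbon that holds the hydroxyl group. C6 has three neighbours in it: the methyl carbon, a hydrogen and C7. C7 also has three: C6, C8 and O9. In this step the aldehyde carbon C8 changes partner. C7-C8 breaks, and C8-C6 forms as the new bond. C7-C6 drops to a single bond, and C7-O9 rises to a double bond. At the saddle point three of the four labelled atoms form a ring, and the other labelled atom lies outside it. In the product the aldehyde group sits on C6, which now bears four groups: the methyl group, a hydrogen, the aldehyde group and C7. C7 has only two neighbours, C6 and O9, and a formal negative charge, while O9 bears a hydrogen and a formal positive charge. Electronic energies in the gas phase, barriers from the minimum at the reactant end of the path; both levels on geometries from B3LYP-D3(BJ)/def2-SVP. Between B3LYP/def2-SVP and B3LYP-D3(BJ)/def2-SVP this step's barrier moves by -0.1 kcal/mol: from 66.2 kcal/mol to 66.1 kcal/mol. That move has a median of -0.4 kcal/mol in its class (73 steps computed alike) and runs from -0.9 kcal/mol to +0.3 kcal/mol in eight of ten: this step lies inside that span. In the median the class hardly moves, by -0.4 kcal/mol: what matters is the allowance; the barrier at B3LYP-D3(BJ)/def2-SVP of a next step computed alike is estimated by its barrier at B3LYP/def2-SVP with the class's median added, give or take 0.7 kcal/mol: the sum lay that near in eight of ten or more of the steps counted. If nothing is added, this step's barrier at B3LYP/def2-SVP is 0.1 kcal/mol off the one at B3LYP-D3(BJ)/def2-SVP; the sum with the median, 65.8 kcal/mol, is 0.3 kcal/mol off, within the allowance; here the barrier at B3LYP/def2-SVP taken as it is lies nearer than the sum. This step is one of the 73 steps counted.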